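`CCc1cc[c:2]([O:3]/[C:5](C(F)(F)F)=[N:9]/C)cc1>>CCc1cc[c:2]([N:9](C)[C:5](C(F)(F)F)=[O:3])cc1`

`C/[N:9]=[C:5](\C(F)(F)F)[O:3][c:2]1ccc([N+](=O)[O-])cc1>>C[N:9]([C:5](C(F)(F)F)=[O:3])[c:2]1ccc([N+](=O)[O-])cc1`

As drawn, from left to right, either reaction is a Chapman rearrangement.

Common to the ethyl member and the nitro member is the whole reacting framework. Each reactant is an aryl imidate. A benzene ring is bound through its carbon C2 to O3, and O3 is bound to C5. C5 carries a trifluoromethyl group and is double-bonded to N9, which carries a methyl group. The reacting atoms and the bond changes are the same in both reactions. The aryl ring passes from oxygen to nitrogen: the new bond C2-N9 forms and C2-O3 breaks. As drawn, O3-C5 rises to a double bond and C5-N9 drops to a single bond. The bonds from C5 to the trifluoromethyl group and from N9 to the methyl group stay as they are.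

One group separates the two members, and it sits on the ring carbon para to C2. In the ethyl member, that carbon bears an ethyl group, joined through its methylene carbon. In the nitro member, it bears a nitro group, joined through its nitrogen, which is drawn with a positive formal charge beside one negatively charged oxygen. This para carbon is neither a reacting atom nor next to one: on each path round the ring, two further carbons lie between it and C2. Each product is a tertiary amide, in which N9 bears the methyl group, the substituted aryl ring and C5, and C5 bears the trifluoromethyl group and O3 as its carbonyl oxygen.

Either member's barrier starts from the reactant at its lowest located minimum; the numbers compared are electronic energies in the gas phase; which barrier is the lower is said only for gaps over 1.0 kcal/mol; each structure is the one optimised at B3LYP-D3(BJ)/def2-SVP, whatever the level of its energy. At B3LYP-D3(BJ)/def2-SVP, the ethyl member has a barrier of 44.2 kcal/mol and the nitro member one of 40.5 kcal/mol, a gap of 3.7 kcal/mol with the nitro member as the lower. The ethyl member comes to a barrier of 44.3 kcal/mol at ωB97M-V/def2-TZVP, the nitro member to one of 39.7 kcal/mol: the nitro member has the lower one, by 4.6 kcal/mol. Going from B3LYP-D3(BJ)/def2-SVP to ωB97M-V/def2-TZVP, the barrier of the ethyl member moves by +0.1 kcal/mol, that of the nitro member by -0.8 kcal/mol: the gap (the nitro member's barrier less the ethyl member's) goes from -3.7 kcal/mol to -4.6 kcal/mol and so moves by 0.9 kcal/mol. Across 178 counted pairs of 132 reactions in this class, barriers move by 0.5 kcal/mol in the median, gaps by 0.5 kcal/mol, each taken without its sign; in eight of ten pairs the gap moves by 1.0 kcal/mol at most; of the 99 pairs whose gap is called at B3LYP-D3(BJ)/def2-SVP, the order is kept at ωB97M-V/def2-TZVP by 79, turned round by none and too close to call for 20; this pair is among those counted. Where a further pair of the class comes in, the gap at B3LYP-D3(BJ)/def2-SVP carries over to ωB97M-V/def2-TZVP as it is, within 1.0 kcal/mol in eight cases of ten; a single barrier moves no further here than a gap: 0.5 kcal/mol in the median against 0.5 kcal/mol; none of these numbers says how accurate either level is. With 0.9 kcal/mol, the move of this pair's gap lies within the 1.0 kcal/mol that eight of ten keep; and the order stands: the lower barrier is the nitro member's at B3LYP-D3(BJ)/def2-SVP and at ωB97M-V/def2-TZVP.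

How often such an estimate holds was counted on some computed cases of the class; for further cases it may hold less often.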